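What barrier does the step `C[C@@H:8]1[N:4]([CH3:9])[C@@H:5]1C>>C/[CH:8]=[N:4]/[CH:5](C)[CH3:9]` have at two levels of theory on one set of geometries, where does it stand among the steps of its class, and what is to be allowed for on a next step of that class?

A methyl group sits on each of the three reacting ring atoms N4, C5 and C8 of the reactant, the one on N4 being C9, and C5 and C8 each bear one hydrogen as well. The bonds that change in this step: a carbon-carbon bond forms, a carbon-carbon bond breaks, a carbon-nitrogen bond breaks and a carbon-nitrogen single bond becomes a double bond; the members of its class, steps that start from one molecule, drawn from two public data sets and recomputed here, share this pattern. The sorting looks at the changing bonds and at which of them share an atom, at nothing beyond in the molecule; the members hold up to 10 non-hydrogen atoms.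

The reactant is an aziridine, a saturated ring of three atoms closed by N4, C5 and C8, and C5 and C8 are its two stereocentres. The ring bond C8-C5 breaks, which opens the ring. The methyl carbon C9 parts from nitrogen as N4-C9 breaks, and it is bound to carbon as C5-C9 forms. C8-N4 rises to a double bond. At the saddle point the reacting atoms form a ring of four atoms. The product is an open-chain imine: C8 now bears a methyl group, one hydrogen and the double bond to N4, while C5 has become the central carbon of an isopropyl group on N4, with C9 as one of its two methyl groups. The drawing places the methyl group on C8 and the carbon C5 trans across the double bond.

Gas phase, electronic energies, barriers from the minimum at the reactant end of the path; the geometries come from B3LYP-D3(BJ)/def2-SVP. This step's barrier is 92.7 kcal/mol at M06-2X/def2-TZVP and 91.5 kcal/mol at ωB97M-V/def2-TZVP: it moves by -1.2 kcal/mol. In its class, 162 steps computed alike, the same change comes to -0.3 kcal/mol in the median and to between -1.4 kcal/mol and +1.0 kcal/mol in eight of ten: this step lies inside that span. The class's median move is small, -0.3 kcal/mol, so it is the allowance that counts; the barrier at ωB97M-V/def2-TZVP of a next step computed alike is estimated by its barrier at M06-2X/def2-TZVP with the class's median added, give or take 1.3 kcal/mol: in the class itself that held for eight of ten or more of the steps. This step's own two misses: 1.2 kcal/mol with nothing added, 0.9 kcal/mol with the median added (92.4 kcal/mol against 91.5 kcal/mol); the second is within the allowance. This step belongs to the 162 steps counted.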